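`C[C:1](=[O:6])[CH:10]=[C:4]=[O:7].C[Si](C)(C)C[CH:9]=[O:8]`

Acetylketene, `C[C:1](=[O:6])[CH:10]=[C:4]=[O:7]`, has O6 on C1, which also bears a methyl group, while C10 links C1 to the ketene carbon C4, which bears O7. The aldehyde partner offers C9 and O8. In `C[C:1](=[O:6])[CH:10]=[C:4]=[O:7].C[Si](C)(C)C[CH:9]=[O:8]>>C[Si](C)(C)C[C@H:9]1[O:6][C:1](C)=[CH:10][C:4](=[O:7])[O:8]1`, two bonds form, O6-C9 and C4-O8, and a ring closes through O6, C1, C10, C4, O8 and C9. The two reactions differ only in the group on C9: (trimethylsilyl)methyl in `C[Si](C)(C)C[CH:9]=[O:8]` and 3-cyanophenyl in `N#Cc1cccc([CH:9]=[O:8])c1`. The change therefore sits directly on an atom that gains a bond. In the first group a methylene carbon stands between silicon and C9, and in the second the cyano group sits meta on the ring attached to C9.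

The forecaster reasoned that acetylketene would draw electrons from the aldehyde, with O8 pushing toward C4 and C9 taking on cationic character. The forecaster expected the carbon-silicon bond one carbon away from C9 to donate into that centre and to make O8 a better donor. The forecaster expected the 3-cyanophenyl aldehyde to give up some conjugation on reacting, and it expected the cyano group to drain electron density from O8. The forecaster concluded that the (trimethylsilyl)methyl member should have the lower barrier, and it guessed a value for the gap as well.

Barriers are counted from the separated molecules; unless something else is named they are given in electronic energy, in the gas phase, at ωB97M-V/def2-TZVP//B3LYP-D3(BJ)/def2-SVP. As for the two barriers, the blind forecast that the (trimethylsilyl)methyl member would have the lower barrier holds: the barrier in electronic energy above the separated molecules at ωB97M-V/def2-TZVP//B3LYP-D3(BJ)/def2-SVP in the gas phase for the 3-cyanophenyl member, 3.6 kcal/mol, is higher than that for the (trimethylsilyl)methyl member, 0.7 kcal/mol. The blind forecast of 3.0 kcal/mol for the gap by which the (trimethylsilyl)methyl member would lie below the other, both barriers taken in electronic energy above the separated molecules at ωB97M-V/def2-TZVP//B3LYP-D3(BJ)/def2-SVP in the gas phase, came out 0.1 kcal/mol too large, which counts as a hit. In the calculation, the barrier in electronic energy above the separated molecules at ωB97M-V/def2-TZVP//B3LYP-D3(BJ)/def2-SVP in the gas phase of the (trimethylsilyl)methyl member lies 2.9 kcal/mol below that of the 3-cyanophenyl member.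

Now the two transition states. Bond orders are Wiberg bond orders in the IAO basis and charges are IAO charges, at B3LYP-D3(BJ)/def2-SVP. The varied group stands on C9, and the bond that closes there is O6-C9. At this carbon, the charge on C9 at the transition state of the (trimethylsilyl)methyl member, 0.31 e, is more positive than that at the transition state of the 3-cyanophenyl member, 0.28 e. At the other end of the same bond, the charge on O6 at the transition state of the 3-cyanophenyl member, -0.44 e, is more positive than that at the transition state of the (trimethylsilyl)methyl member, -0.50 e. The other new bond is C4-O8, and its aldehyde end is O8, where the charge on O8 at the transition state of the (trimethylsilyl)methyl member, -0.34 e, is more positive than that at the transition state of the 3-cyanophenyl member, -0.40 e. Next comes the progress of the bonds: the two members are about the same in the mean share of their change in bond order that the two forming bonds have made and the charge on C4, all at the transition state. The transition state is early in both members. Within the silicon-bearing member, C4-O8 is further along than O6-C9 at the transition state of the (trimethylsilyl)methyl member. On how evenly the bonds change, the synchronicity at the transition state of the 3-cyanophenyl member, 0.79, is larger than that at the transition state of the (trimethylsilyl)methyl member, 0.33.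

Both reactions end in the ring product, drawn for the (trimethylsilyl)methyl member as `CC1=CC(=O)O[C@@H](C[Si](C)(C)C)O1`. At that end of the step, the reaction energy in electronic energy between the separate, relaxed molecules of the two sides at ωB97M-V/def2-TZVP//B3LYP-D3(BJ)/def2-SVP in the gas phase for the (trimethylsilyl)methyl member, -31.8 kcal/mol, is lower than that for the 3-cyanophenyl member, -28.7 kcal/mol.

Does the charge on O8 at the transition state go along with the barrier here?

In this pair the lower barrier in electronic energy above the separated molecules at ωB97M-V/def2-TZVP//B3LYP-D3(BJ)/def2-SVP in the gas phase goes with the less negative charge on O8 at the transition state.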